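In the step below, how far have the forming and breaking bonds changed at the transition state, and how large is the barrier? The step as drawn is `c1c(-c2ccc3c(c2)cc([N+]([O-])=O)[c:7]([O-:2])n3)cccn1.c1cc([CH2:5][Br:3])ccc1F>>c1([N+]([O-])=O)cc2cc(ccc2n[c:7]1[O:2][CH2:5]c1ccc(F)cc1)-c1cnccc1.[Br-:3]`. In kind, the step is an SN2 attack on an alkyl halide by an aryloxide.

Reading the structures, one bond forms, O2-C5, and one breaks, C5-Br3. In the substrate O2 carries the formal negative charge and is bonded to C7. C7 stands between the ring nitrogen and the carbon that bears the nitro group, and the other ring of the fused pair bears a pyridyl group. C5 is a methylene carbon that holds Br3 and a para-fluorophenyl ring. In the products Br3 is a bromide ion.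

That leaves three things to settle. How long are the two bonds at the transition state, what bond orders do they have there, and which partner gives electrons? Here, bond orders (Wiberg) and charges were taken from GFN2-xTB.

The transition state shows 2.03 Å for O2-C5 and 2.50 Å for C5-Br3 at the transition state. Beside these stand a C5-Br3 distance of 1.98 Å at the reactant end of the path and an O2-C5 distance of 1.45 Å in the path's last minimum. The saddle point structure carries O2-C5 with a bond order of 0.29 at the saddle point and C5-Br3 with a bond order of 0.49. The ring side of O2 counts too, with C7-O2 with a bond order of 1.44.

As for the electrons, the substrate has given up charge at the transition state, and the fluorobenzyl bromide has taken up charge at the transition state.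

How high, then, is the barrier? Energies and coordinates rest on OrbMol v2, a neural network potential. For the energy, gas-phase free energy (low modes treated after Grimme, 1 atm and 298 K) is meant, measured from the two partners' complex, save where noted. In the calculation this step has an 18.1 kcal/mol barrier. The barrier comes from a single initial conformer. The potential stands in for ωB97M-V/def2-TZVPD.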